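`C/[CH:3]=[N:5]/[C:8](N)=[C:6]=O`

The bonds to be made and broken run between the labelled atoms C3, N5, C6 and C8 of `C/[CH:3]=[N:5]/[C:8](N)=[C:6]=O>>C[CH:3]1[C:6](=O)[C:8](N)=[N:5]1`. In this step, as in every member of its class, a carbon-carbon bond forms, a carbon-nitrogen single bond becomes a double bond, a carbon-carbon double bond becomes a single bond and a carbon-nitrogen double bond becomes a single bond; the members are steps that start from one molecule, all from a public data set and recomputed here. The sorting looks at the changing bonds and at which of them share an atom, at nothing beyond in the molecule; the members hold up to 10 non-hydrogen atoms. The reactant `C/[CH:3]=[N:5]/[C:8](N)=[C:6]=O` is a ketene joined through C8 to the nitrogen of an imine. C3 carries a methyl group and one hydrogen and is double-bonded to N5. N5 holds no further group and links the imine unit to C8. C8 carries an amino group and is double-bonded to C6, the central carbon of the ketene, and C6 bears the oxygen by a double bond. The chain running from C3 through N5 and C8 to C6 has C3 and C6 as its two ends, and these are the atoms that meet. C3-C6 is the new bond, and it closes the chain. C3-N5 drops to a single bond. C8-C6 drops to a single bond. C8-N5 rises to a double bond. What is new in the product `C[CH:3]1[C:6](=O)[C:8](N)=[N:5]1` is a ring of four atoms, with a ketone carbonyl at C6, an imine carbon bearing the amino group at C8, and C3 now a ring carbon with its methyl group and hydrogen. Gas phase, electronic energies, barriers from the minimum at the reactant end of the path; the geometries come from B3LYP-D3(BJ)/def2-SVP. +1.8 kcal/mol: by so much this step's barrier moves from B3LYP-D3(BJ)/def2-SVP, 17.6 kcal/mol, to ωB97M-V/def2-TZVP, 19.4 kcal/mol. The 289 steps of its class computed alike show -0.8 kcal/mol in the median for that change, eight of ten between -3.4 kcal/mol and +0.7 kcal/mol: this step lies over the upper end of that span. A median move of -0.8 kcal/mol is less than the scatter around it: the allowance counts for more than the median; for a next step computed alike expect the barrier at ωB97M-V/def2-TZVP within 2.6 kcal/mol of its barrier at B3LYP-D3(BJ)/def2-SVP plus the class's median: it held in eight of ten or more of these steps. Taken as it is, this step's barrier at B3LYP-D3(BJ)/def2-SVP misses the one at ωB97M-V/def2-TZVP by 1.8 kcal/mol; with the median added the sum reads 16.8 kcal/mol and misses by 2.6 kcal/mol: within the allowance; on this step the median added makes the miss larger, not smaller; that allowance is the span's longer side from the median: a step can lie beyond the end nearer the median and within the allowance. This step is itself among the 289 steps counted.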